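`C1CC12[CH:7]=[CH:6][CH:2]=[CH:4]2.C[C:9](c1ccccc1)=[S:8]>>C[C@@:9]1(c2ccccc2)[C@H:7]2C3(CC3)[C@H:4]([CH:2]=[CH:6]2)[S:8]1`

`C1CC12[CH:7]=[CH:6][CH:2]=[CH:4]2.C[C:9](c1ccco1)=[S:8]>>C[C@:9]1(c2ccco2)[C@@H:7]2C3(CC3)[C@@H:4]([CH:2]=[CH:6]2)[S:8]1`

Read from left to right, both reactions drawn here are of one class: each is a hetero-Diels-Alder reaction of a diene with a thiocarbonyl compound.

One group separates the two structures: on C9 of the thiocarbonyl compound, the phenyl member carries a phenyl ring and the 2-furyl member carries a 2-furyl ring, a five-membered ring of four carbons and one oxygen, joined to C9 through the carbon next to that oxygen. Everything else in the two drawings is common to both. The diene is a five-membered carbon ring with double bonds C7-C6 and C2-C4, linked through C6-C2. Its remaining ring atom, bonded to C7 and to C4, is a spiro carbon shared with a cyclopropane ring. In the thiocarbonyl compound, C9 bears a methyl group beside the phenyl or 2-furyl ring and is double-bonded to S8. In both members two bonds form, C7-C9 and C4-S8, and none breaks. C9-S8 drops to a single bond, as do C7-C6 and C2-C4, and C6-C2 rises to a double bond. The changed group therefore sits directly on a reacting atom, one end of the new bond C7-C9. Each product is bicyclic, with C7 and C4 as bridgeheads. Three bridges link them: the spiro carbon with its cyclopropane ring, the pair C6 and C2 with their double bond, and the pair C9 and S8. C9 ends with four single bonds: to S8, to C7, to the methyl group and to the phenyl or 2-furyl ring.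

The two barriers have the same kind of zero: the separated molecules; the numbers compared are electronic energies in the gas phase; at 1.0 kcal/mol or less a gap counts as too close to call; no structure is optimised anew for either level: the geometries are those of B3LYP-D3(BJ)/def2-SVP. For the phenyl member the barrier at B3LYP/def2-SVP is 19.5 kcal/mol, for the 2-furyl member it is 19.9 kcal/mol, a gap of 0.4 kcal/mol: too close to call. The phenyl member comes to a barrier of 5.7 kcal/mol at B3LYP-D3(BJ)/def2-SVP, the 2-furyl member to one of 6.8 kcal/mol: the phenyl member has the lower barrier, by 1.1 kcal/mol. The phenyl member's barrier moves by -13.8 kcal/mol from B3LYP/def2-SVP to B3LYP-D3(BJ)/def2-SVP, the 2-furyl member's by -13.1 kcal/mol; the gap between the two, counted as the 2-furyl member's barrier less the phenyl member's, changes from +0.4 kcal/mol to +1.1 kcal/mol, by 0.7 kcal/mol. Over 80 counted pairs, made of 107 reactions of this class, 11.7 kcal/mol is the median size of a barrier's move and 0.5 kcal/mol that of a gap's; eight of ten gaps move by 1.2 kcal/mol or less; taken over the 46 pairs whose gap is called at B3LYP/def2-SVP: the same order at B3LYP-D3(BJ)/def2-SVP in 38, the other order in 1, too close to call in 7; this pair is one of those counted. Where a further pair of the class comes in, the gap at B3LYP/def2-SVP carries over to B3LYP-D3(BJ)/def2-SVP as it is, within 1.2 kcal/mol in eight cases of ten; a single barrier is another matter: its median move, 11.7 kcal/mol, is at least twice the gap's, 0.5 kcal/mol; how true either level is lies outside these numbers. Worked on this pair: a move of 0.7 kcal/mol, within the allowance of 1.2 kcal/mol; the order of the two is too close to call at B3LYP/def2-SVP and called at B3LYP-D3(BJ)/def2-SVP, with the phenyl member the lower.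

How often such an estimate holds was counted on some computed cases of the class; for further cases it may hold less often.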